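Notes to self, reading the left side of `C[CH2:1][CH2:3]N.O=[C:6]=[NH:5]>>C/[CH:1]=[CH:3]\N.O=[CH:6][NH2:5]`: C3 carries the amino group and its neighbour C1 carries the methyl group, so the amine is propylamine with its amino group at the chain end. The partner is isocyanic acid: C6 is double-bonded to the oxygen and to N5, and N5 carries one hydrogen.

The steps of one class all share one pattern of changing bonds between the same elements; in this step a carbon-hydrogen bond forms, a hydrogen-nitrogen bond forms, two carbon-hydrogen bonds break, a carbon-carbon single bond becomes a double bond and a carbon-nitrogen double bond becomes a single bond; the members are steps that start from two molecules, taken from a public data set and computed anew.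

Of a structure only the changing bonds, and which of them have an atom in common, decide on membership; 9 non-hydrogen atoms is the largest member's size.

The two named hydrogens sit on neighbouring carbons of the amine: H3 on C3, H1 on C1. Both of them transfer to the partner, one to each end of N5-C6. C3-H3 breaks and C6-H3 forms, which hands H3 from carbon to carbon. C1-H1 breaks and N5-H1 forms, which hands H1 from carbon to nitrogen. C3-C1 rises to a double bond and N5-C6 drops to a single bond. At the saddle point the reacting atoms form a ring of six atoms: C1, C3, H3, C6, N5, H1, in that order. New in the products is a carbon-carbon double bond, drawn cis, with the amino group on C3 and the methyl group on C1, and formamide, where C6 now bears the former H3 and N5 now bears two hydrogens.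

Geometries from B3LYP-D3(BJ)/def2-SVP; on them electronic energies in the gas phase, barriers from the separated molecules.

The barrier of this step: 53.6 kcal/mol at M06-2X/def2-TZVP; 53.3 kcal/mol at ωB97M-V/def2-TZVP; the move, -0.3 kcal/mol.

The class's own record, 54 steps computed alike: a median move of +1.1 kcal/mol, eight of ten from +0.3 kcal/mol to +1.8 kcal/mol: this step lies under the lower end of that span.

A next step of this class computed alike: its barrier at M06-2X/def2-TZVP plus the class's median, give or take 0.8 kcal/mol, is what to expect at ωB97M-V/def2-TZVP: it held in eight of ten or more of these steps.

Two distances for this step: 0.3 kcal/mol between its barriers at M06-2X/def2-TZVP and at ωB97M-V/def2-TZVP as they stand, 1.4 kcal/mol once the median is added (54.7 kcal/mol): the latter is outside the allowance; on this step the median added makes the miss larger, not smaller.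

This step is one of the 54 steps counted.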